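Bonds to make and break, named by atom label, in this step: `C=[C:6]=[CH:2][CH:4]=[C:7]=O>>C=[C:6]1[CH:4]2[C:7](=O)[CH:2]12`. In this step two carbon-carbon bonds form and two carbon-carbon double bonds become single bonds; the steps of its class, steps that start from one molecule, taken from a public data set and computed anew, all share this pattern of bonds between the same elements. The sorting looks at the changing bonds and at which of them share an atom, at nothing beyond in the molecule; the members hold up to 9 non-hydrogen atoms.

C4-C6 forms and C2-C7 forms. C4-C7 drops to a single bond, and C2-C6 drops to a single bond. The reactant is an open chain of six non-hydrogen atoms with no ring anywhere. A methylene end is doubly bonded to C6, and C6 is doubly bonded to C2: an allene unit with C6 at its centre. At the other end, C4 is doubly bonded to C7 and C7 is doubly bonded to oxygen: a ketene unit. A single bond joins C2 to C4, and each of these two carbons carries one hydrogen; C6 and C7 carry none. Each new bond links a carbon of one unit to a carbon of the other: C6 of the allene to C4 of the ketene, C7 of the ketene to C2 of the allene. The product is a bicyclic ketone: two three-membered rings, C2, C4, C6 and C2, C4, C7, share the C2-C4 bond. C6 now bears an exocyclic methylene, C7 the carbonyl oxygen, and C2 and C4 a hydrogen each.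

Measured from the minimum at the reactant end of the path, the two barriers share one level, B3LYP-D3(BJ)/def2-SVP in the gas phase, which also gave geometries and harmonic frequencies; in this class one molecule passes through the saddle point. At absolute zero the vibrations still hold energy, the zero-point energy; its change up to the saddle point corrects the electronic barrier. This step has an electronic barrier of 51.2 kcal/mol; with zero-point energy it stands at 49.4 kcal/mol: a correction of -1.8 kcal/mol. Four in five of 45 counted steps of the class show a correction from -2.5 kcal/mol to -0.2 kcal/mol, median -1.7 kcal/mol; this step's correction lies inside that range. An estimate for a further step of the class: its electronic barrier with 1.7 kcal/mol taken off, give or take 1.5 kcal/mol; at least four counted steps in five bear that out. Here: 49.5 kcal/mol with the median correction, 49.4 kcal/mol by the calculation: 0.1 kcal/mol apart, inside the margin.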